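`[CH:6]#[N+:4][S-:7].c1csc([CH:9]=[O:3])c1>>c1csc([C@H:9]2[S:7][N:4]=[CH:6][O:3]2)c1`

`C[C:6]#[N+:4][S-:7].c1csc([CH:9]=[O:3])c1>>C[C:6]1=[N:4][S:7][C@H:9](c2cccs2)[O:3]1`

The two reactions shown share their class: either one, taken from left to right as drawn, is a 1,3-dipolar cycloaddition of a nitrile sulfide to a carbonyl group.

The hydrogen member and the methyl member both have on the left-hand side a thiophene ring bearing an aldehyde group, with C9 as the aldehyde carbon and O3 as its oxygen. Its partner on that side is a nitrile sulfide, a chain of three atoms: C6 is triple-bonded to N4, and N4 is singly bonded to S7, with a formal positive charge on N4 and a formal negative charge on S7. The right-hand side of each reaction is one molecule, a five-membered ring of O3, C6, N4, S7 and C9, with the thiophene ring attached at C9 and no formal charges. Two bonds are new there: C6-O3 forms, and S7-C9 forms. No bond is lost outright. C6-N4 is a double bond on the right-hand side, and O3-C9 drops to a single bond. The hydrogen member carries a hydrogen atom on C6, the methyl member a methyl group on C6. That group sits directly on an atom whose bonds change: on the left-hand side at the carbon end of the chain, and on the right-hand side on the ring carbon between O3 and N4.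

Lower means more negative or less positive, and a lower member is named only where the two differ by more than 1.0 kcal/mol; the four numbers rest on the structures optimised at B3LYP-D3(BJ)/def2-SVP; right-hand side less left-hand side, taken between the separate, relaxed molecules of the two sides: that is either member's reaction energy; the four reaction energies are electronic energies, computed for the gas phase. At M06-2X/def2-TZVP the hydrogen member shows a reaction energy of -34.2 kcal/mol, the methyl member one of -31.9 kcal/mol, so that the hydrogen member lies 2.3 kcal/mol lower. The hydrogen member's reaction energy at ωB97M-V/def2-TZVP amounts to -37.7 kcal/mol, the methyl member's to -36.4 kcal/mol: the hydrogen member is lower in reaction energy by 1.3 kcal/mol. On paper, the methyl member's reaction forwards and the hydrogen member's backwards add up to an exchange, whose energy is the methyl member's reaction energy less the hydrogen member's. Between M06-2X/def2-TZVP and ωB97M-V/def2-TZVP the shifts in reaction energy are -3.5 kcal/mol for the hydrogen member, -4.5 kcal/mol for the methyl member; the difference reads +2.3 kcal/mol at M06-2X/def2-TZVP and +1.3 kcal/mol at ωB97M-V/def2-TZVP and so changes by 1.0 kcal/mol. Within the class (38 counted pairs from 36 reactions), this change of level shifts a reaction energy by 4.0 kcal/mol and the difference within a pair by 0.7 kcal/mol, median sizes; in eight pairs out of ten the difference changes by at most 1.0 kcal/mol; a lower member is named at M06-2X/def2-TZVP in 34 pairs; at ωB97M-V/def2-TZVP that member stays lower in 30, gives way in none, and the call is too close in 4; this pair was itself counted. For a pair of the class that was not counted, take the difference at ωB97M-V/def2-TZVP to be its value at M06-2X/def2-TZVP: within 1.0 kcal/mol of that value eight times out of ten; the ranking is kept in 30 of 34 ranked pairs; for a single reaction energy the median shift is 4.0 kcal/mol, two times the difference's 0.7 kcal/mol or more; whether either level is right in itself, these counts do not say. The rule, applied to this pair, misses by 1.0 kcal/mol, within the 1.0 kcal/mol allowed; and the hydrogen member keeps the lower reaction energy from M06-2X/def2-TZVP to ωB97M-V/def2-TZVP.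

How often such an estimate holds was counted on some computed cases of the class; for further cases it may hold less often.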